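On seeing `[H]/N=[CH:8]/[C:9](C)=[C:4]=[C:1](C)C` and `[H]/N=[CH:8]/[C:1](C)(C)[C:4]#[C:9]C`, the forecaster thought of a shift of the iminomethyl carbon C8 from one end of the allene to the other. As drawn, C9-C8 breaks and C1-C8 forms. C4 is the middle carbon of the allene, and in the product it is joined to C9 by a triple bond and to C1 by a single bond. C1 carries two methyl groups on both sides of the arrow and ends with four carbon neighbours.

How high would the climb be? The forecaster reasoned that the two double bonds of the allene lie in perpendicular planes, and mistakenly took this to mean that C8 would have to swing from one plane toward the other, though the C9-C8 bond already lies in the same plane as the p orbitals of the C1-C4 pi bond. From that supposed swing it reasoned that orbital overlap at the saddle point should be poor, and it expected a barrier above that of an ordinary pericyclic rearrangement. The forecaster argued that the pi system of the imine could bridge the two allene ends, which should take something off the barrier. It expected the old sigma bond to be largely given up before the new one could pay back.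

Where on the path would the saddle point lie? The forecaster judged the exchange of an allene for an alkyne to be mildly favourable, and it thought that the quaternary carbon at C1 would cost something in return. It concluded that the step should be roughly thermoneutral, so that the transition state should be central.

What of the two distances? The forecaster expected both to be long and alike, as in a bridged arrangement. It thought that the two methyl groups on C1 would hamper the approach of C8, so that the forming distance should be the longer of the two.

Now the calculation, geometry first. At the saddle point the reacting atoms C1, C4, C9 and C8 make up a ring of four atoms. The forming contact appears in the optimised structure as C1-C8 at 2.22 Å at the transition state. On that distance, the forecast of 2.20 Å for C1-C8 is 0.02 Å shorter than the calculated value and counts as a hit.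

The bond being given up starts as C9-C8 at 1.49 Å at the reactant end of the path. The saddle point has C9-C8 at 2.06 Å at the transition state. The forecast of 2.12 Å for C9-C8 is 0.06 Å longer than the calculated value and counts as a hit.

How far have the two bonds come? A word on the measure: bond orders are Wiberg bond orders in the IAO basis and charges are IAO charges, at B3LYP-D3(BJ)/def2-SVP. By this measure C9-C8 stands at 72% of its change in bond order at the transition state, while C1-C8 stands at 22% of its change in bond order. In the mean, on average the two forming and breaking bonds stand at 47% of their change in bond order. As to the place of the saddle point on the path, the blind forecast that the transition state would be central holds: this is a central transition state.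

The energy remains. The convention is this: unless something else is named, an energy here is an electronic energy at ωB97M-V/def2-TZVP on geometries from B3LYP-D3(BJ)/def2-SVP in the gas phase, and a barrier is counted from the minimum at the reactant end of the path. The calculation finds an 82.9 kcal/mol barrier in electronic energy above the minimum at the reactant end of the path at ωB97M-V/def2-TZVP//B3LYP-D3(BJ)/def2-SVP in the gas phase. For the height of the climb, the blind forecast of 41.0 kcal/mol for the barrier in electronic energy above the minimum at the reactant end of the path at ωB97M-V/def2-TZVP//B3LYP-D3(BJ)/def2-SVP in the gas phase lies 41.9 kcal/mol under the calculated value.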